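A forecaster handed only the drawing `COC(=O)[N:2]=[N+:6]=[N-:8].COC(=O)C[C:5]#[CH:3]>>COC(=O)C[c:5]1[n:2](C(=O)OC)[n:6][n:8][cH:3]1` would think first of the two end nitrogens of the azide group meeting the two alkyne carbons in a single transition state. As drawn, from left to right, this step is a 1,3-dipolar cycloaddition of an azide to an alkyne. Partner A is `COC(=O)[N:2]=[N+:6]=[N-:8]`, which bears N2, N6 and N8, and partner B is `[CH:3]#[C:5]CC(=O)OC`, which bears C3 and C5. N2 carries an ester group, and C5 carries the methylene group that links it to the second ester group of the pair. C3 is the terminal alkyne carbon and bears a hydrogen. Two bonds form, N2-C5 and N8-C3. The product holds a five-membered ring of three nitrogens and two carbons.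

The forecaster thought that N8 would be the more electrophilic end of partner A and that C3 would be the more exposed carbon. It reasoned that N8-C3 should therefore be the shorter forming bond at the transition state. N2-C5 between the two more substituted atoms was thought to stay the longer. Both partial bonds should still be long, and partner B should be only modestly bent. Partner A should be only partly bent, and the forecaster concluded that the transition state would be central.

For the barrier, the forecaster reasoned that it would reflect the pi bonding lost from both partners before the ring could regain any stabilization. The forecaster assumed that the ester group on N2 would make partner A more electrophilic. Partner B should behave as a nearly unactivated terminal alkyne whose pi system would donate. The forecaster concluded that this pairing would lower the barrier below that of an alkyl azide with an unactivated alkyne. It judged that counting from the weakly bound complex would add a little.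

Along the path the bonds change in one stage. The optimised transition state has an N2-C5 distance of 2.24 Å at the transition state; the forecast of 2.28 Å for N2-C5 is 0.04 Å longer than the calculated value and counts as a hit. The other new bond shows an N8-C3 distance of 2.11 Å; the forecast of 2.12 Å for N8-C3 is 0.01 Å longer than the calculated value and counts as a hit. For comparison, the finished ring carries an N2-C5 distance of 1.38 Å at the product end of the path and an N8-C3 distance of 1.37 Å.

Bond orders are Wiberg bond orders in the IAO basis and charges are IAO charges, at B3LYP-D3(BJ)/def2-SVP. The two new contacts appear as N2-C5 with a bond order of 0.24 at the transition state and N8-C3 with a bond order of 0.34. Within the partners the same structure has N6-N8 with a bond order of 2.16 and C5-C3 with a bond order of 2.52. N2-C5 stands at 20% of its change in bond order, and N8-C3 stands at 26% of its change in bond order. On average the two forming bonds stand at 23% of their change in bond order; the blind forecast that the transition state would be central does not hold: this is an early transition state. Charge passes between the molecules as well: partner A has taken up 0.08 e of charge at the transition state, and partner B has given up 0.08 e of charge at the transition state.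

On the energies, energies are given in electronic energy with zero-point energy at ωB97M-V/def2-TZVP//B3LYP-D3(BJ)/def2-SVP in the gas phase and a barrier is counted from the complex of the two partners, unless something else is named. Reshaping the partners has its price: the electronic distortion energy of partner A at B3LYP-D3(BJ)/def2-SVP in the gas phase, 22.4 kcal/mol, is larger than that of partner B, 8.0 kcal/mol. Between the distorted partners the calculation finds an electronic interaction energy of -20.3 kcal/mol between the two distorted partners at the transition state at B3LYP-D3(BJ)/def2-SVP in the gas phase. Across the whole path stands a -58.3 kcal/mol reaction energy between the minima at the two ends of the path, in electronic energy with zero-point energy at ωB97M-V/def2-TZVP//B3LYP-D3(BJ)/def2-SVP in the gas phase. Against the separated molecules, the path shows a 10.2 kcal/mol barrier above the separated molecules, in electronic energy at B3LYP-D3(BJ)/def2-SVP in the gas phase. For the step itself the calculation gives a 24.8 kcal/mol barrier above the complex of the two partners, in electronic energy with zero-point energy at ωB97M-V/def2-TZVP//B3LYP-D3(BJ)/def2-SVP in the gas phase. The blind forecast of 24.0 kcal/mol for the barrier in electronic energy with zero-point energy above the complex of the two partners at ωB97M-V/def2-TZVP//B3LYP-D3(BJ)/def2-SVP in the gas phase lies 0.8 kcal/mol under the calculated value and counts as a hit.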